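Notes for later, on this step: `CC[C:1](C(=O)OC)=[N+:4]=[N-:8].OC[C:9]#[CH:6]>>CC[C@:1]1(C(=O)OC)[N:4]=[N:8][C:9](CO)=[CH:6]1`.

The forecaster thought of C1 as the nucleophilic end of the dipole, and it reasoned that the ester group on C1 would pull electron density away and stabilise the reactant. The step drawn here, read from left to right, is a 1,3-dipolar cycloaddition of a diazo compound to an alkyne. Partner A is `CC[C:1](=[N+:4]=[N-:8])C(=O)OC`, which bears C1, N4 and N8, and partner B is `[CH:6]#[C:9]CO`, which bears C6 and C9.

Reading the drawing: C1 carries an ethyl group and the ester group, C9 carries the hydroxymethyl group, and C6 is the terminal carbon with its hydrogen. Two bonds form, C1-C6 and N8-C9. C1-N4 drops to a single bond, and the triple bond between C6 and C9 is a double bond in the product. The product is a five-membered ring in which C1 is a quaternary centre and N4 is double-bonded to N8.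

The forecaster judged partner B essentially unactivated. It reasoned that the stabilised partner A would be a relatively unreactive dipole. The barrier would also have to pay the entropic cost of bringing two molecules together, and the forecaster reasoned from both costs to a free-energy figure.

For the lengths, the forecaster pictured C1 as the more reactive terminus and C6 as the more accessible alkyne carbon. It concluded that C1-C6 should be the well-advanced contact at the saddle point. The forecaster thought N8 a poor nucleophile and C9 the harder carbon to reach, and it expected N8-C9 to lag. It expected asynchronous bond formation and wrote down a length for each contact. The forecaster judged the transition state central, since both bonds would still be long and the pi bonds only partly disrupted.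

Now the calculation. The path runs in one stage. What do the two forming contacts look like? The new carbon-carbon bond settles at C1-C6 at 1.50 Å at the product end of the path, and the optimised saddle point has C1-C6 at 2.18 Å at the transition state. The forecast of 2.22 Å for C1-C6 was 0.04 Å too long, which counts as a hit. Over on the nitrogen side, the closing bond reaches N8-C9 at 1.43 Å at the product end of the path, against N8-C9 at 2.32 Å at the transition state. The forecast of 2.62 Å for N8-C9 was 0.30 Å too long.

Next, the bonding itself. The charges are IAO charges and the bond orders are of Wiberg's kind, in the IAO basis, at B3LYP-D3(BJ)/def2-SVP. The saddle point carries a C1-C6 bond order of 0.32 at the transition state and an N8-C9 bond order of 0.26. The bonds of the old framework stand at a C1-N4 bond order of 1.23, a C6-C9 bond order of 2.53 and an N4-N8 bond order of 2.28. How far have the two new bonds come? C1-C6 has made 32% of its change in bond order, and N8-C9 has made 24% of its change in bond order. On average the two forming bonds stand at 28% of their change in bond order. The calculation also assigns a synchronicity of 0.86 at the transition state. As for the look of the transition state, the blind forecast that the transition state would be central does not hold: this is an early transition state.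

What about the orbitals of the two partners? Partner A has the HOMO of partner A at -6.4 eV at B3LYP-D3(BJ)/def2-SVP and the LUMO of partner A at -1.8 eV at B3LYP-D3(BJ)/def2-SVP. Partner B has the HOMO of partner B at -7.5 eV at B3LYP-D3(BJ)/def2-SVP and the LUMO of partner B at 0.4 eV at B3LYP-D3(BJ)/def2-SVP. Of the two pairings, the gap from the HOMO of partner A to the LUMO of partner B at B3LYP-D3(BJ)/def2-SVP, 6.8 eV, is larger than the gap from the HOMO of partner B to the LUMO of partner A at B3LYP-D3(BJ)/def2-SVP, 5.7 eV. And where does the charge go? Partner A has given up 0.07 e of charge at the transition state, and partner B has taken up 0.07 e of charge at the transition state.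

Now the energies. Unless something else is named, an energy here is a free energy (low modes after Grimme, 1 M) at ωB97M-V/def2-TZVP on geometries from B3LYP-D3(BJ)/def2-SVP in the gas phase and a barrier is counted from the separated molecules. Over the whole step the calculation has a reaction energy that comes to -34.4 kcal/mol between the separate, relaxed molecules of the two sides, in free energy (low modes after Grimme, 1 M) at ωB97M-V/def2-TZVP//B3LYP-D3(BJ)/def2-SVP in the gas phase. The climb itself splits into distortion and interaction. The 20.1 kcal/mol of electronic energy to distort partner A, the 9.5 kcal/mol of electronic energy to distort partner B and the electronic interaction energy of -18.4 kcal/mol between them add up to the barrier of 11.2 kcal/mol in electronic energy above the separated molecules at B3LYP-D3(BJ)/def2-SVP in the gas phase. How high is the climb in free energy across the levels? The barrier in free energy (low modes after Grimme, 1 M) above the separated molecules in the gas phase, always with the saddle point and the minima on both sides as optimised at B3LYP-D3(BJ)/def2-SVP, comes to 23.5 kcal/mol at B3LYP-D3(BJ)/def2-SVP, 27.6 kcal/mol at M06-2X/6-311+G(d,p), 25.8 kcal/mol at M06-2X/6-31G(d), 29.8 kcal/mol at M06-2X/def2-TZVP and 27.7 kcal/mol at ωB97M-V/def2-TZVP. The blind forecast of 27.0 kcal/mol for the barrier in free energy (low modes after Grimme, 1 M) above the separated molecules at ωB97M-V/def2-TZVP//B3LYP-D3(BJ)/def2-SVP in the gas phase was 0.7 kcal/mol too low, which counts as a hit.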